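I start with what is drawn. My molecule is `COC[C:7]1=[CH:6][CH:4]=[CH:9][C@:2]1(C)[CH:5]=O`. The ring has five carbons. C2 is the one saturated ring carbon, and it carries a methyl group and the formyl carbon C5. On one side of C2 stands C7, which bears the methoxymethyl group. On the other side stands C9, which bears a hydrogen. C7 is double-bonded to C6, and C4 is double-bonded to C9. C6 and C4 each bear a hydrogen. So the formyl carbon sits on a quaternary ring carbon, with one neighbour that carries a group and one that carries only hydrogen.

Which bonds can change? C5-C2 must break. The question is where C5 lands, and I see two places.

The shift onto the substituted carbon is drawn as `COC[C:7]1=[CH:6][CH:4]=[CH:9][C@:2]1(C)[CH:5]=O>>COC[C@@:7]1([CH:5]=O)[CH:6]=[CH:4][CH:9]=[C:2]1C`. There C5-C7 forms and C5-C2 breaks. C2-C9 rises to a double bond and C6-C4 rises to a double bond. C7-C6 drops to a single bond and C4-C9 drops to a single bond. C7 becomes the saturated carbon and holds both the formyl group and the methoxymethyl group.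

The shift away from the group is drawn as `COC[C:7]1=[CH:6][CH:4]=[CH:9][C@:2]1(C)[CH:5]=O>>COC[C:7]1=[C:2](C)[C@@H:9]([CH:5]=O)[CH:4]=[CH:6]1`. There C5-C9 forms and C5-C2 breaks. C2-C7 rises to a double bond and C4-C6 rises to a double bond. C9-C4 drops to a single bond and C6-C7 drops to a single bond. C9 becomes the saturated carbon and holds the formyl group and one hydrogen. The methoxymethyl group stays on C7 on both paths. The methyl group stays on C2 on both paths, and both products keep the ring of five carbons. That is the fork, and I commit to it.

Now the reasoning from structures alone. The forecaster reasoned that the difference should come from the substituents at the two landing carbons. It argued that C5 would have to approach a carbon already bearing the methoxymethyl group on the shift onto C7. It thought that three groups would press together in that transition state. The forecaster expected that this penalty would persist into a product with both groups on one quaternary carbon. The shift onto C9 should land the formyl group on a carbon bearing only a hydrogen. The forecaster expected that the shift away from the group would have the lower barrier by a clear gap.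

Energies are given in electronic energy at ωB97M-V/def2-TZVP//B3LYP-D3(BJ)/def2-SVP in the gas phase and a barrier is counted from the reactant at its lowest located minimum, unless something else is named. On the two barriers, the blind forecast that the shift away from the group path would have the lower barrier does not hold: the barrier in electronic energy above the reactant at its lowest located minimum at ωB97M-V/def2-TZVP//B3LYP-D3(BJ)/def2-SVP in the gas phase on the shift onto the substituted carbon path, 13.7 kcal/mol, is lower than that on the shift away from the group path, 15.6 kcal/mol. The blind forecast of 2.5 kcal/mol for the gap by which the shift away from the group path would lie below the other, both barriers taken in electronic energy above the reactant at its lowest located minimum at ωB97M-V/def2-TZVP//B3LYP-D3(BJ)/def2-SVP in the gas phase, came out 4.4 kcal/mol too large.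

I write down the outcome. The shift onto the substituted carbon path is favoured over the shift away from the group path, of the paths computed. In numbers, the barrier in electronic energy above the reactant at its lowest located minimum at ωB97M-V/def2-TZVP//B3LYP-D3(BJ)/def2-SVP in the gas phase of the shift onto the substituted carbon path lies 1.9 kcal/mol below that of the shift away from the group path.

Now I go to the two saddle points. Charges are IAO charges and bond orders are Wiberg bond orders in the IAO basis, at B3LYP-D3(BJ)/def2-SVP. The transition state is central in both paths. The two paths are about the same in the mean share of their change in bond order that the two forming and breaking bonds have made, the charge on C5, the charge on C2 and the synchronicity, all at the transition state.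

What can I still set side by side? The landing carbons. The calculation places -0.02 e on C7 at the transition state of the shift onto the substituted carbon path. Beside it stands -0.15 e on C9 at the transition state of the shift away from the group path.

Next I go to the far end of each path, the two products I drew at the start. The reaction energy in electronic energy between the reactant and the product, each at its lowest located minimum at ωB97M-V/def2-TZVP//B3LYP-D3(BJ)/def2-SVP in the gas phase on the shift away from the group path, -0.4 kcal/mol, and that on the shift onto the substituted carbon path, 0.1 kcal/mol, are about the same.

One look remains, at the barriers from the level of the geometries. The barrier in electronic energy above the reactant at its lowest located minimum at B3LYP-D3(BJ)/def2-SVP in the gas phase on the shift away from the group path, 14.7 kcal/mol, is higher than that on the shift onto the substituted carbon path, 13.0 kcal/mol.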